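Take the bonds that have to be made and broken in `CC(C)(C)[C:6](=[CH2:8])[CH2:1][O:7][C:4]#[N:2]>>CC(C)(C)[C:6]([CH2:8][N:2]=[C:4]=[O:7])=[CH2:1]`: N2-C8 forms and O7-C1 breaks. The step drawn here, read from left to right, is a [3,3]-sigmatropic rearrangement of an allylic cyanate or thiocyanate to an isocyanate or isothiocyanate. What does the reactant, `[CH2:8]=[C:6]([CH2:1][O:7][C:4]#[N:2])C(C)(C)C`, look like around those bonds? You have an allyl unit of three carbons: C1, C6 and C8. C1 is a methylene carbon, joined by single bonds to C6 and to O7. C6 carries a tert-butyl group and is joined by a double bond to C8, a terminal methylene carbon. O7 belongs to the cyanate group: it is joined by a single bond to C4, and C4 is joined by a triple bond to N2, a terminal nitrogen bonded to C4 alone.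

Now walk along the chain from N2: you pass C4, O7, C1, C6 and reach C8. That is six atoms, and the new bond N2-C8 joins the two ends of the chain. At the saddle point these reacting atoms form a ring of six atoms.

What else has to change? Four bonds change their order as drawn. C4-O7 rises to a double bond, and N2-C4 drops to a double bond. C1-C6 rises to a double bond, and C6-C8 drops to a single bond. And the tert-butyl group? It stays on C6 on both sides of the arrow, and C4 keeps both its neighbours. What is new in the product, `[CH2:1]=[C:6]([CH2:8][N:2]=[C:4]=[O:7])C(C)(C)C`? An isocyanate group on C8, with O7 now a terminal atom on C4, and a terminal methylene carbon at C1.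

Both barriers are electronic energies in the gas phase, counted from the reactant at its lowest located minimum, on geometries from B3LYP-D3(BJ)/def2-SVP. At M06-2X/def2-TZVP this step's barrier is 21.7 kcal/mol, at ωB97M-V/def2-TZVP 19.1 kcal/mol: a move by -2.6 kcal/mol. Of its class 165 steps are computed alike: for them that move has a median of -2.2 kcal/mol, and eight of ten lie between -2.8 kcal/mol and -1.1 kcal/mol: this step lies inside that span. For a next step of this class computed alike: add the class's median to the barrier at M06-2X/def2-TZVP and allow for 1.1 kcal/mol: so near the sum came to the barrier at ωB97M-V/def2-TZVP in eight of ten or more of these steps. For this step the sum is 19.5 kcal/mol and the barrier at ωB97M-V/def2-TZVP 19.1 kcal/mol: 0.4 kcal/mol apart, within the allowance.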